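Start with what sits on the reacting atoms in `CC(=O)/[CH:7]=[N+:5](/C)[O-:9].C[C:6](C(=O)C(F)(F)F)=[CH2:4]>>CC(=O)[C@H:7]1[N:5](C)[O:9][CH2:4][C@:6]1(C)C(=O)C(F)(F)F`. C7 carries one hydrogen and an acetyl group and is double-bonded to N5. N5 carries a methyl group and O9, with the formal plus charge on N5 and the formal minus charge on O9. In the second molecule, C6 carries a methyl group and a trifluoroacetyl group, and it has no hydrogen of its own, while C4 is a bare methylene end. The step drawn here, read from left to right, is a 1,3-dipolar cycloaddition of a nitrone to an alkene.

Reading across the arrow, C7-C6 forms and O9-C4 forms. C7-N5 drops to a single bond, C6-C4 drops to a single bond, and the formal charges are gone. C7 and C6 each carry a carbonyl group, so the new bond between them joins two carbons that each bear one. The drawn product has a ring of five atoms: C7, N5, O9, C4 and C6. O9 sits between N5 and C4 in that ring, and C7 and C6 are both stereocentres as drawn. The transition state in the calculation is the endo one, taking the trifluoroacetyl group as the reference group.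

The drawing says nothing on the timing of the two new bonds, and nothing on the height of the barrier. For the numbers that answer this, unless something else is named, an energy here is an electronic energy at B3LYP-D3(BJ)/def2-SVP in the gas phase and a barrier is counted from the complex of the two partners. Likewise, the charges are IAO charges and the bond orders are of Wiberg's kind, in the IAO basis.

Watch C7-C6 and O9-C4 from the reactant end: at 3% of the stretch of the path in which the bonds change, the electronic energy at B3LYP-D3(BJ)/def2-SVP in the gas phase is 3.3 kcal/mol above the complex of the two partners, with C7-C6 at 2.91 Å (bond order 0.03), O9-C4 at 2.40 Å (0.11).

Where does the transition state lie on this stretch? 47% of the stretch of the path in which the bonds change lies before the transition state. How far have the two new bonds come by then? The two forming bonds have made 41% of their change in bond order at the transition state, on average: by that measure (under 40% early, over 60% late) it is central; where it lies on the way, in per cent of the stretch, is another measure.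

How high is that transition state? The climb comes out as a 12.9 kcal/mol barrier at B3LYP-D3(BJ)/def2-SVP in the gas phase, in electronic energy, above the complex of the two partners. Beside it stands a 14.4 kcal/mol barrier at ωB97M-V/def2-TZVP//B3LYP-D3(BJ)/def2-SVP in the gas phase, in electronic energy, above the complex of the two partners.

Do C7-C6 and O9-C4 change together or one after the other? Along the path O9-C4 changes before C7-C6. O9-C4 is half changed at 42% of the stretch of the path in which the bonds change, while C7-C6 is half changed at 71% of that stretch.

Look once more at C7-C6 and O9-C4: at 51% of the stretch of the path in which the bonds change, the electronic energy at B3LYP-D3(BJ)/def2-SVP in the gas phase is 12.7 kcal/mol above the complex of the two partners, with C7-C6 at 2.45 Å (bond order 0.24), O9-C4 at 1.71 Å (0.63). At 51% of that stretch the path is not yet at its end: the energy there lies 23.0 kcal/mol above the minimum at the product end of the path. The step as a whole has a -10.3 kcal/mol reaction energy at B3LYP-D3(BJ)/def2-SVP in the gas phase, in electronic energy, between the minima at the two ends of the path.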